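Two small molecules meet in this step. In `C[C:9]#[N+:8][S-:7]` a methyl group sits on C9, which is triple-bonded to N8; N8 carries a formal positive charge and is joined to S7, the end of the chain, which carries a formal negative charge. In `C[C:2](c1cccs1)=[O:1]` the carbonyl carbon C2 bears a methyl group and a thiophene ring, and its double bond runs to O1. The whole change as drawn is `C[C:9]#[N+:8][S-:7].C[C:2](c1cccs1)=[O:1]>>C[C:9]1=[N:8][S:7][C@:2](C)(c2cccs2)[O:1]1`. Two bonds form, C9-O1 and S7-C2, and they close a five-membered ring of C9, N8, S7, C2 and O1. O1-C2 drops to a single bond, and C9-N8 is drawn as a double bond in the product. C2 then carries a methyl group, the thiophene ring, O1 and S7.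

The step drawn here, read from left to right, is a 1,3-dipolar cycloaddition of a nitrile sulfide to a carbonyl group.

The saddle point of this step and the minima on both sides were optimised at B3LYP-D3(BJ)/def2-SVP in the gas phase, and every other level named below is a single point on those geometries. How high is the barrier at each level? What reaction energy does each level give? And how far does each barrier stand from the number at the geometry's own level? Throughout, energies are given in electronic energy at B3LYP-D3(BJ)/def2-SVP in the gas phase and a barrier is counted from the separated molecules, unless something else is named.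

The barrier comes first. On the geometries optimised at B3LYP-D3(BJ)/def2-SVP, the saddle point's and those of the minima on both sides, the barrier in electronic energy above the separated molecules in the gas phase comes to 4.1 kcal/mol at B3LYP-D3(BJ)/def2-SVP, 14.0 kcal/mol at B3LYP/6-31G(d), 7.4 kcal/mol at B3LYP-D3(BJ)/def2-TZVP, 9.1 kcal/mol at M06-2X/6-311+G(d,p), 10.2 kcal/mol at M06-2X/def2-TZVP and 10.8 kcal/mol at ωB97X-D/6-311+G(d,p).

Now the reaction energies. What energy separates the two sides of the step? The geometry's own level gives a reaction energy that comes to -26.6 kcal/mol in electronic energy between the separate, relaxed molecules of the two sides at B3LYP-D3(BJ)/def2-SVP in the gas phase. The first two single points give a reaction energy that comes to -17.7 kcal/mol in electronic energy between the separate, relaxed molecules of the two sides at B3LYP/6-31G(d)//B3LYP-D3(BJ)/def2-SVP in the gas phase and a reaction energy that comes to -23.3 kcal/mol in electronic energy between the separate, relaxed molecules of the two sides at B3LYP-D3(BJ)/def2-TZVP//B3LYP-D3(BJ)/def2-SVP in the gas phase. The next two give a reaction energy that comes to -29.4 kcal/mol in electronic energy between the separate, relaxed molecules of the two sides at M06-2X/6-311+G(d,p)//B3LYP-D3(BJ)/def2-SVP in the gas phase and a reaction energy that comes to -29.1 kcal/mol in electronic energy between the separate, relaxed molecules of the two sides at M06-2X/def2-TZVP//B3LYP-D3(BJ)/def2-SVP in the gas phase. The remaining level gives a reaction energy that comes to -28.0 kcal/mol in electronic energy between the separate, relaxed molecules of the two sides at ωB97X-D/6-311+G(d,p)//B3LYP-D3(BJ)/def2-SVP in the gas phase.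

The shifts of the barrier remain, level by level, in the same order. To begin, with B3LYP-D3(BJ)/def2-SVP as the reference, B3LYP/6-31G(d)//B3LYP-D3(BJ)/def2-SVP gives a barrier, counted from the separated molecules, that is 9.9 kcal/mol higher, in electronic energy in the gas phase. For the second single point, with B3LYP-D3(BJ)/def2-SVP as the reference, B3LYP-D3(BJ)/def2-TZVP//B3LYP-D3(BJ)/def2-SVP gives a barrier, counted from the separated molecules, that is 3.3 kcal/mol higher, in electronic energy in the gas phase. The third brings a new name: with B3LYP-D3(BJ)/def2-SVP as the reference, M06-2X/6-311+G(d,p)//B3LYP-D3(BJ)/def2-SVP gives a barrier, counted from the separated molecules, that is 5.0 kcal/mol higher, in electronic energy in the gas phase. On the fourth, with B3LYP-D3(BJ)/def2-SVP as the reference, M06-2X/def2-TZVP//B3LYP-D3(BJ)/def2-SVP gives a barrier, counted from the separated molecules, that is 6.1 kcal/mol higher, in electronic energy in the gas phase. For the fifth and final single point, with B3LYP-D3(BJ)/def2-SVP as the reference, ωB97X-D/6-311+G(d,p)//B3LYP-D3(BJ)/def2-SVP gives a barrier, counted from the separated molecules, that is 6.7 kcal/mol higher, in electronic energy in the gas phase.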